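Student: What does it do to the ring closure if the hydrogen on the imine nitrogen is swapped for an amino group?

Start with the drawings. The amino member is `N/[N:1]=[C:6](N)\[CH:3]=[CH:5]\N`, the hydrogen member `[H]/[N:1]=[C:6](N)\[CH:3]=[CH:5]\N`. In both, a chain of four atoms runs from N1 through C6 and C3 to C5. C6 bears an amino group, and C5 bears another. The only thing that varies is the group on N1, an atom that takes on a new bond in this step. C5-N1 forms, and a four-membered ring results, as in `N[C:6]1=[CH:3][C@@H:5](N)[N:1]1N` and `N[C:6]1=[CH:3][C@H:5](N)[NH:1]1`. Along the chain, C6-N1 drops to a single bond, C6-C3 rises to a double bond, and C3-C5 drops to a single bond.

Now to what one would expect from the structures alone. The forecaster reasoned that the amino group on C5 pushes electron density along the chain toward N1. It mistakenly reasoned that the closure therefore has C5 attacking N1 as the accepting end, when in fact N1 is the nucleophilic end and C5 the electrophilic one. In the forecaster's picture, an amino group on N1 should feed its lone pair into the C6-N1 double bond and should leave N1 less willing to take electrons. The forecaster thought that this conjugation would be given up in the ring, where two nitrogen lone pairs would be pushed close to each other. The forecaster argued that both effects would steady the amino reactant against its transition state. It therefore expected the hydrogen member to have the lower barrier, by a moderate gap.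

Before any energy, the convention: what follows is electronic energy at ωB97M-V/def2-TZVP on geometries from B3LYP-D3(BJ)/def2-SVP in the gas phase wherever nothing else is named, with each barrier counted from the minimum at the reactant end of the path. On the direction, the blind forecast that the hydrogen member would have the lower barrier holds: the barrier in electronic energy above the minimum at the reactant end of the path at ωB97M-V/def2-TZVP//B3LYP-D3(BJ)/def2-SVP in the gas phase for the hydrogen member, 44.2 kcal/mol, is lower than that for the amino member, 49.2 kcal/mol. As for the size of the difference between the two, the blind forecast of 3.0 kcal/mol for the gap by which the hydrogen member would lie below the other, both barriers taken in electronic energy above the minimum at the reactant end of the path at ωB97M-V/def2-TZVP//B3LYP-D3(BJ)/def2-SVP in the gas phase, came out 2.0 kcal/mol too small, which counts as a hit. Stated from one member to the other, the barrier in electronic energy above the minimum at the reactant end of the path at ωB97M-V/def2-TZVP//B3LYP-D3(BJ)/def2-SVP in the gas phase of the amino member lies 5.0 kcal/mol above that of the hydrogen member.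

Next, look at each transition state, where the reacting atoms form a ring of four atoms. The calculation finds that the transition state is central in both members. For the charges, note that by bond order is meant the Wiberg bond order in the IAO basis, by charge the IAO charge, at B3LYP-D3(BJ)/def2-SVP. On the atom that carries the varied group, the charge on N1 at the transition state of the amino member, -0.35 e, is more positive than that at the transition state of the hydrogen member, -0.58 e. At the other end of the new bond, the charge on C5 at the transition state of the hydrogen member, 0.08 e, and that at the transition state of the amino member, 0.08 e, are about the same. For where the step ends, the reaction energy in electronic energy between the minima at the two ends of the path at ωB97M-V/def2-TZVP//B3LYP-D3(BJ)/def2-SVP in the gas phase for the hydrogen member, 24.4 kcal/mol, is higher than that for the amino member, 22.1 kcal/mol. That leaves the new bond itself: C5-N1 at the transition state of the amino member, 2.15 Å, is longer than that bond at the transition state of the hydrogen member, 2.07 Å. Does this distance go along with the barrier here?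

In this pair the lower barrier in electronic energy above the minimum at the reactant end of the path at ωB97M-V/def2-TZVP//B3LYP-D3(BJ)/def2-SVP in the gas phase goes with the shorter C5-N1 distance at the transition state.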